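In `N/[N:1]=[N:7]/[CH2:4]O` a chain of three nitrogen atoms ends at a carbon. The terminal amino group is bonded to N1, N1 is drawn with a double bond to N7, and N7 carries C4. On C4 sit a hydroxyl group and two hydrogen atoms, of which H4 is the one that moves. The product `[NH2+]=[N:1][NH:7][CH-:4]O` keeps the same chain of heavy atoms. The former H4 now stands on N7, C4 is drawn as a carbanion that still bears the hydroxyl group, and the terminal nitrogen is drawn with a positive charge and a double bond to N1. Two bonds change as drawn to the hydrogen: C4-H4 breaks and N7-H4 forms. In the drawn structures N1-N7 drops to a single bond. C4 and N7 are neighbours, so the hydrogen passes between two atoms that are directly bonded. At the saddle point the reacting atoms C4, H4 and N7 form a ring of three atoms.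

The product is drawn with separated formal charges, while the reactant is drawn neutral throughout. How high does the saddle point of such a shift lie, and how much energy separates the two ends of the path? An answer needs a convention: barriers are counted from the minimum at the reactant end of the path; unless something else is named they are given in electronic energy, in the gas phase, at B3LYP-D3(BJ)/def2-SVP. The saddle point and the minima on both sides were optimised at that level, and every other level enters as a single point on those structures. For the climb the calculation gives a barrier of 62.7 kcal/mol in electronic energy above the minimum at the reactant end of the path at B3LYP-D3(BJ)/def2-SVP in the gas phase. For the step as a whole it gives a reaction energy of 31.9 kcal/mol in electronic energy between the minima at the two ends of the path at B3LYP-D3(BJ)/def2-SVP in the gas phase.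

How much do these values move when the level changes? The nearest level in name lacks only the dispersion term, and there the calculation gives a barrier of 62.9 kcal/mol in electronic energy above the minimum at the reactant end of the path at B3LYP/def2-SVP//B3LYP-D3(BJ)/def2-SVP in the gas phase. Set against the geometry's own level, going from B3LYP-D3(BJ)/def2-SVP to B3LYP/def2-SVP//B3LYP-D3(BJ)/def2-SVP, in electronic energy in the gas phase, moves the barrier, counted from the minimum at the reactant end of the path, by 0.2 kcal/mol, which counts as about the same. The step as a whole comes out with a reaction energy of 32.2 kcal/mol in electronic energy between the minima at the two ends of the path at B3LYP/def2-SVP//B3LYP-D3(BJ)/def2-SVP in the gas phase.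

The next two levels both use the triple-zeta basis set. With the first of them the calculation gives a barrier of 66.2 kcal/mol in electronic energy above the minimum at the reactant end of the path at M06-2X/def2-TZVP//B3LYP-D3(BJ)/def2-SVP in the gas phase. In the comparison, going from B3LYP-D3(BJ)/def2-SVP to M06-2X/def2-TZVP//B3LYP-D3(BJ)/def2-SVP, in electronic energy in the gas phase, raises the barrier, counted from the minimum at the reactant end of the path, by 3.5 kcal/mol. The two ends of the path are separated by a reaction energy of 33.8 kcal/mol in electronic energy between the minima at the two ends of the path at M06-2X/def2-TZVP//B3LYP-D3(BJ)/def2-SVP in the gas phase. With the second the calculation gives a barrier of 66.2 kcal/mol in electronic energy above the minimum at the reactant end of the path at ωB97M-V/def2-TZVP//B3LYP-D3(BJ)/def2-SVP in the gas phase, and the step as a whole has a reaction energy of 33.9 kcal/mol in electronic energy between the minima at the two ends of the path at ωB97M-V/def2-TZVP//B3LYP-D3(BJ)/def2-SVP in the gas phase. In the comparison for this level, going from B3LYP-D3(BJ)/def2-SVP to ωB97M-V/def2-TZVP//B3LYP-D3(BJ)/def2-SVP, in electronic energy in the gas phase, raises the barrier, counted from the minimum at the reactant end of the path, by 3.4 kcal/mol.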